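`CC(C)O[C:8]1=[C:1](Cl)[C@H:2]2CC[C@@H:3]1[C:4]2=[O:5]`

An isopropoxy group sits on C8 and a chlorine on C1, and these two carbons stand next to the reacting carbons C3 and C2 in the step `CC(C)O[C:8]1=[C:1](Cl)[C@H:2]2CC[C@@H:3]1[C:4]2=[O:5]>>CC(C)O[C:8]1=[CH:3]CC[CH:2]=[C:1]1Cl.[C-:4]#[O+:5]`. As drawn, from left to right, this step is a cheletropic loss of carbon monoxide from a cyclic ketone to a diene.

What is the molecule on the left? It is a bridged bicyclic ketone. C2 and C3 are its bridgeheads, each carrying one hydrogen. The carbonyl carbon C4, with its oxygen O5, is a one-atom bridge between them. A second bridge is the C1-C8 double bond, and the third is made of two methylene groups.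

What stands on the right? There are two molecules, a six-membered ring diene and carbon monoxide. In the diene, C1 and C8 are the inner carbons, with the chlorine and the isopropoxy group on them. C2 and C3 are its outer ends, each with one hydrogen, and the two methylene groups link those ends. Carbon monoxide consists of C4 and O5, drawn with a formal negative charge on C4 and a formal positive charge on O5.

Which bonds change? C2-C4 and C3-C4 break, and no pair of separate atoms gains a new bond. C2-C1 rises to a double bond, C8-C3 rises to a double bond, and C1-C8 drops to a single bond. C4-O5 is drawn double in the ketone and triple in carbon monoxide.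

One set of geometries, optimised at B3LYP-D3(BJ)/def2-SVP, serves both levels; by reaction energy is meant the difference between the separate, relaxed molecules of the two sides; the comparison is of electronic energies in the gas phase. The reaction energy of this step is 11.8 kcal/mol at B3LYP-D3(BJ)/def2-SVP, 5.3 kcal/mol at B3LYP-D3(BJ)/def2-TZVP, a shift of -6.5 kcal/mol. Over 454 counted steps of this class, shifts run from -6.9 kcal/mol to -5.6 kcal/mol in eight cases of ten, with a median of -6.3 kcal/mol; this step is among those counted and lies inside that span. As to a further step of the class, the class's rule gives its reaction energy at B3LYP-D3(BJ)/def2-TZVP as the one at B3LYP-D3(BJ)/def2-SVP less 6.3 kcal/mol, give or take 0.7 kcal/mol, that span's farthest reach from its median; the margin is on the shift between the two levels alone, not on how accurate either level is. For this step the rule yields 11.8 kcal/mol less 6.3 kcal/mol, that is 5.5 kcal/mol; the value computed at B3LYP-D3(BJ)/def2-TZVP is 5.3 kcal/mol; the difference, 0.2 kcal/mol, is inside the margin.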